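`N[C:2](O)=[CH2:7].C[NH:5][CH2:9]C`

An amino group and a hydroxyl group sit on C2, next to the methylene end C7, and a methyl group sits on C9, next to N5, in `N[C:2](O)=[CH2:7].C[NH:5][CH2:9]C>>C/[N:5]=[CH:9]/C.N[CH:2](O)[CH3:7]`. What changes in this step is this: two carbon-hydrogen bonds form, a carbon-hydrogen bond breaks, a hydrogen-nitrogen bond breaks, a carbon-nitrogen single bond becomes a double bond and a carbon-carbon double bond becomes a single bond; the class of this step holds steps that start from two molecules, taken from a public data set and computed anew, that share one pattern of such changes with it. Of a structure only the changing bonds, and which of them have an atom in common, decide on membership; 10 non-hydrogen atoms is the largest member's size.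

What are the two molecules? The first is aminoethenol: C2 bears no hydrogen and is double-bonded to C7, which bears two hydrogens. The second is ethylmethylamine, a secondary amine: N5 bears H5, a methyl group and the ethyl carbon C9, and C9 bears H9 and one further hydrogen.

Where does each hydrogen go? H9 passes from C9 to C2: the H9-C9 bond breaks and the C2-H9 bond forms. H5 passes from N5 to C7: the H5-N5 bond breaks and the C7-H5 bond forms. Both transfers belong to the same step, and at the saddle point the reacting atoms form a ring of six atoms: C2, C7, H5, N5, C9 and H9, in that order.

What is new in the products? C9-N5 rises to a double bond, giving an imine in which N5 bears a methyl group and C9 bears a methyl group and one hydrogen. C2-C7 drops to a single bond, giving a saturated molecule in which C2 bears the amino group, the hydroxyl group, the former H9 and the methyl group built on C7.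

Geometries from B3LYP-D3(BJ)/def2-SVP; on them electronic energies in the gas phase, barriers from the separated molecules. From B3LYP-D3(BJ)/def2-SVP to ωB97M-V/def2-TZVP this step's barrier goes from 38.6 kcal/mol to 50.1 kcal/mol: by +11.5 kcal/mol. Of its class 62 steps are computed alike: for them that move has a median of +10.6 kcal/mol, and eight of ten lie between +9.3 kcal/mol and +12.2 kcal/mol: this step lies inside that span. The barrier at ωB97M-V/def2-TZVP of a next step computed alike is estimated by its barrier at B3LYP-D3(BJ)/def2-SVP with the class's median added, give or take 1.6 kcal/mol: in the class itself that held for eight of ten or more of the steps. Taken as it is, this step's barrier at B3LYP-D3(BJ)/def2-SVP misses the one at ωB97M-V/def2-TZVP by 11.5 kcal/mol; once the median is added the distance is 0.9 kcal/mol (the sum: 49.2 kcal/mol): within the allowance. This step belongs to the 62 steps counted.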